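Start with the drawing: `CC(C)(C)[C:9]#[N+:1][CH-:2][C:6](C)=[O:7]>>CC(C)(C)[c:9]1[o:7][c:6](C)[cH:2][n:1]1`. A tert-butyl group sits on C9, and that carbon is triply bonded to N1, which carries the formal plus charge. N1 is joined to C2, a carbon with one hydrogen and the formal minus charge. C2 is joined to C6, the carbonyl carbon of an acetyl group, so C6 carries a methyl group and the double-bonded O7. The starting material `CC(=O)[CH-][N+]#CC(C)(C)C` is therefore an open chain with two opposite formal charges on neighbouring atoms: a nitrile ylide with an acetyl group on its carbon end.

The product `Cc1cnc(C(C)(C)C)o1` is a neutral five-membered ring, an oxazole, and it still carries the tert-butyl group and the methyl group.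

What has to happen to get from one to the other? Trace the chain from O7 through C6 and C2 and N1 to C9. Its two ends are joined by a new bond, so a ring closes. C9-O7 forms, and no bond breaks as drawn. The rest is bookkeeping of the bonds already there. C6-O7 drops to a single bond, C2-C6 rises to a double bond, and C9-N1 drops to a double bond. The carbonyl of the starting material is gone. O7 ends up as the ring oxygen between C6 and C9, and N1 as the ring nitrogen between C2 and C9. Both formal charges disappear in the product.

How high is the climb for this closure?

Energies are electronic, at B3LYP-D3(BJ)/def2-SVP; the barrier is counted from the minimum at the reactant end of the path; each number in a solvent rests on single points at the gas-phase geometries and is set against the gas phase; 0.5 kcal/mol or less counts as about the same. For this closure the calculation finds a barrier of 1.4 kcal/mol in the gas phase. The saddle point in question joins the open chain to the ring. In acetonitrile the conductor-like model raises the barrier by 1.0 kcal/mol and SMD raises it by 1.2 kcal/mol. The bonds to the tert-butyl group on C9 and the methyl group on C6 stay as drawn. In toluene the conductor-like model raises the barrier by 0.6 kcal/mol and SMD raises it by 1.0 kcal/mol. O7 is the one oxygen in the molecule, and N1 is the one nitrogen. In the conductor-like model the barrier comes out about the same in acetonitrile and in toluene: 0.4 kcal/mol apart. C2 keeps its hydrogen from the open chain to the ring. The charges are IAO charges. The labelled atoms are the nitrogen N1, the carbons C2, C6 and C9 and the oxygen O7, and at them C9-O7 forms, C2-C6 rises to a double bond, C6-O7 drops to a single bond and C9-N1 drops to a double bond. The labelled atoms bear about as much charge, whatever its sign, at the transition state as at the reactant end of the path. Take 100 steps computed alike whose labelled atoms bear about as much charge, signs aside, at the transition state: acetonitrile in the conductor-like model lowers the barrier in 46 of them, leaves it about the same in 36 and raises it in 18; this step is among the 18 with the higher barrier; in SMD acetonitrile raises this step's barrier.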